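In `CC[C@@:1]1(c2ncco2)[CH2:5][C:9](=O)[O:8]1>>CC[C:1](c1ncco1)=[O:8].O=[C:9]=[CH2:5]`, the bonds to be broken are C5-C1 and O8-C9, and C5-C9 and C1-O8 are the two that have to become double bonds. The step drawn here, read from left to right, is a [2+2] cycloreversion of a beta-lactone to a ketene and a carbonyl compound. The reactant `CC[C@@:1]1(c2ncco2)[CH2:5][C:9](=O)[O:8]1` is a four-membered ring of C1, C5, C9 and O8. C1 is a quaternary carbon: within the ring it is bonded to C5 and to O8, and outside the ring it carries an ethyl group and an oxazole ring, attached through the oxazole carbon that lies between its nitrogen and its oxygen. C1 is a stereocentre as drawn, with four different substituents. C5 is a methylene carbon, bearing two hydrogens, and it links C1 to C9. C9 is the carbonyl carbon of the lactone: it bears an exocyclic oxygen, and its single bonds run to C5 and to the ring oxygen O8. O8 is the ester oxygen, bridging C9 and C1. The two bonds that break lie opposite each other in the ring, and they share no atom. The other two ring bonds, C5-C9 and C1-O8, remain, and each rises to a double bond. The products hold no four-membered ring. O8 is now the carbonyl oxygen of the ketone `CC[C:1](=[O:8])c1ncco1`, in which C1 keeps its ethyl group and its oxazole ring and has ceased to be a stereocentre. C5 and C9 make up the ketene `[CH2:5]=[C:9]=O`, with C9 doubly bonded to C5 and to its exocyclic oxygen, and C5 a methylene end. Both barriers are electronic energies in the gas phase, counted from the reactant at its lowest located minimum, on geometries from B3LYP-D3(BJ)/def2-SVP. Between M06-2X/def2-TZVP and ωB97M-V/def2-TZVP this step's barrier moves by +1.4 kcal/mol: from 56.2 kcal/mol to 57.6 kcal/mol. The class's own record, 161 steps computed alike: a median move of +0.7 kcal/mol, eight of ten from +0.1 kcal/mol to +1.6 kcal/mol: this step lies inside that span. For a next step of this class computed alike: add the class's median to the barrier at M06-2X/def2-TZVP and allow for 0.9 kcal/mol: so near the sum came to the barrier at ωB97M-V/def2-TZVP in eight of ten or more of these steps. For this step too the sum came within the allowance: 56.9 kcal/mol, 0.7 kcal/mol from its barrier at ωB97M-V/def2-TZVP.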